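Start with the groups around the reacting atoms: in `FC(F)/[CH:2]=[CH:4]\[O:7][CH2:5][C:3]#[CH:1]>>FC(F)[C@H:2]([CH:1]=[C:3]=[CH2:5])[CH:4]=[O:7]`, a difluoromethyl group sits on C2, which also bears one hydrogen. The step drawn here, read from left to right, is a propargyl Claisen-type [3,3]-sigmatropic rearrangement to an allene. What do you have on the left? An enol ether: O7 links C4, which carries one hydrogen, to the methylene carbon C5, and C5 bears the alkyne C3-C1, with one hydrogen on C1. And on the right? An aldehyde, with C4 and O7 as its carbonyl group. C2 is a stereocentre there, bonded to C4 and to C1 of an allene that ends in the methylene carbon C5. Which bonds change? C2-C1 is new, and O7-C5 is gone. C4-O7 rises to a double bond, C2-C4 drops to a single bond, C5-C3 rises to a double bond, and C3-C1, a triple bond on the left, is a double bond on the right. Reaction energies are differences between the reactant and the product, each at its lowest located minimum; the comparison is of electronic energies in the gas phase; the geometries come from B3LYP-D3(BJ)/def2-SVP and stay the same at both levels. This step's reaction energy is -19.5 kcal/mol at M06-2X/def2-TZVP and -21.9 kcal/mol at ωB97M-V/def2-TZVP, a shift of -2.4 kcal/mol. Within the class, over 197 counted steps, the shift has a median of -3.1 kcal/mol, eight of ten from -3.8 kcal/mol to -2.7 kcal/mol; among those counted, this step lies over that span. On a further step of the class, take 3.1 kcal/mol off the value at M06-2X/def2-TZVP, and the result estimates that step's reaction energy at ωB97M-V/def2-TZVP, give or take 0.7 kcal/mol (how far that span reaches from its median); that margin is on the change of level alone. On this step: -19.5 kcal/mol less 3.1 kcal/mol gives -22.6 kcal/mol; the value computed at ωB97M-V/def2-TZVP is -21.9 kcal/mol, 0.7 kcal/mol away, inside the margin; since the margin is the span's longer side, a step beyond the end nearer the median can still lie inside it.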